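The forecaster saw the two drawn structures, `O=c1cc[nH]cn1` and `O=C=C[C@@H]1N=CN1`, the list of bonds that change, and the method to be used. It saw no energy, no distance and no bond order from the calculation.

What can be read off the drawings? In the labelled reaction `c1[nH][cH:6][cH:7][c:5](=[O:3])[n:9]1>>C1=[N:9][C@@H:6]([CH:7]=[C:5]=[O:3])N1` the reactant is a six-membered ring in which N9 is bonded to the carbonyl carbon C5. C5 is bonded to C7, and C7 to C6. In the product N9 sits on C6 and belongs to a four-membered ring, while C7, C5 and O3 hang outside that ring as a chain of cumulated double bonds. So C6-N9 forms and C5-N9 breaks. The reacting atoms N9, C5, C7 and C6 make up a ring of four atoms at the transition state.

How high would the barrier be? The forecaster reasoned that the reactant would give up all the stabilization of its conjugated amide ring. It thought that the product would offer only a reactive side chain and a tight small ring in return. The step should therefore cost a great deal of energy, the forecaster concluded. The forecaster argued that a nitrogen bridging two carbons at once would overlap poorly with both. It expected the lone pair on N9 and the oxygen O3 to ease the motion only somewhat.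

Where would the transition state lie? The forecaster reasoned that a product lying high above the reactant should give a late transition state. It expected the new bond to C6 to be fairly well made and the old bond to C5 to be substantially stretched. The forecaster pictured N9 somewhat closer to C6 than to C5.

What geometry does the calculation give? The saddle point shows 1.96 Å for C6-N9 and 1.58 Å for C5-N9 at the transition state. For reference, the breaking bond starts from a C5-N9 distance of 1.42 Å at the reactant end of the path, and the forming bond ends at a C6-N9 distance of 1.49 Å at the product end of the path.

How far have the two bonds changed? A word on terms comes beforehand: by bond order is meant the Wiberg bond order in the IAO basis, by charge the IAO charge, at B3LYP-D3(BJ)/def2-SVP. The calculation gives a C6-N9 bond order of 0.54 at the transition state and a C5-N9 bond order of 0.77. In terms of progress, C6-N9 has covered 55% of the way to its product bond order, whereas C5-N9 has covered 28% of the way to its product bond order. As for the sequence, along the path C5-N9 lags behind C6-N9, and along the path the bonds change in one stage. On average the two forming and breaking bonds stand at 41% of their change in bond order at the transition state.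

What of the energies? The convention is this: barriers are counted from the minimum at the reactant end of the path; unless something else is named they are given in electronic energy, in the gas phase, at M06-2X/def2-TZVP//B3LYP-D3(BJ)/def2-SVP. The calculation gives a 103.9 kcal/mol barrier in electronic energy above the minimum at the reactant end of the path at M06-2X/def2-TZVP//B3LYP-D3(BJ)/def2-SVP in the gas phase. For the step as a whole it gives a reaction energy of 52.5 kcal/mol in electronic energy between the minima at the two ends of the path at M06-2X/def2-TZVP//B3LYP-D3(BJ)/def2-SVP in the gas phase.

Now the guesses, one at a time. On the forming bond: the blind forecast of 1.95 Å for C6-N9 at the transition state came out 0.01 Å too short, which counts as a hit.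

On the breaking bond: the forecast of 2.10 Å for C5-N9 came out 0.52 Å too long.

On the place of the saddle point along the path: the blind forecast that the transition state would be late does not hold: this is a central transition state.

On the height of the climb: the blind forecast of 88.0 kcal/mol for the barrier in electronic energy above the minimum at the reactant end of the path at M06-2X/def2-TZVP//B3LYP-D3(BJ)/def2-SVP in the gas phase came out 15.9 kcal/mol too low.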